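The bonds that have to be made and broken are read from the reaction as drawn, `CC(=O)O[C:7]1=[CH:4][CH2:9][C:2](=O)[O:1][C@H:6]1C>>CC(=O)O/[C:7]([CH:4]=[CH2:9])=[CH:6]/C.O=[C:2]=[O:1]`: C9-C2 and C6-O1 break, and no bond forms between atoms that were apart. The step drawn here, read from left to right, is a retro-hetero-Diels-Alder loss of carbon dioxide from a 3,6-dihydro-2-pyranone to a diene. The reactant is a single six-membered ring, and reading round it gives C7, C4, C9, C2, O1, C6 and back to C7. C7 and C4 are joined by the one carbon-carbon double bond of the ring. C7 bears an acetoxy group through its oxygen, and C4 bears one hydrogen. C9 is a methylene group lying between C4 and the carbonyl carbon C2. C2 holds an exocyclic carbonyl oxygen and the ring oxygen O1, making the ring a cyclic ester. O1 is bonded on its other side to C6, a stereocentre drawn with a defined configuration, which bears a methyl group and one hydrogen and closes the ring onto C7. The acetoxy group takes no part in the change: its bonds are the same on both sides of the arrow. C9-C2 and C6-O1 are the two ring bonds that flank the C2-O1 link, so C2 leaves with its two oxygens as carbon dioxide, `O=[C:2]=[O:1]`, and O1-C2 rises to a double bond. The four ring carbons that stay form the open chain of `[CH2:9]=[CH:4]/[C:7](=[CH:6]\C)OC(C)=O`: C4-C7 drops to a single bond, and C9-C4 and C7-C6 each rise to a double bond. C9 is now a terminal methylene group, and C6 is no longer a stereocentre. The new C7-C6 double bond is drawn with the acetoxy group and the methyl group on opposite sides. Both barriers are electronic energies in the gas phase, counted from the reactant at its lowest located minimum, on geometries from B3LYP-D3(BJ)/def2-SVP. This step's barrier is 42.8 kcal/mol at B3LYP-D3(BJ)/def2-SVP and 48.7 kcal/mol at ωB97M-V/def2-TZVP: it moves by +5.9 kcal/mol. For that change the class's median is +5.8 kcal/mol over 476 steps computed alike; eight of ten lie between +4.9 kcal/mol and +7.3 kcal/mol; this step lies inside that span. What to allow for on a next step of this class computed alike: 1.5 kcal/mol around the barrier at B3LYP-D3(BJ)/def2-SVP with the class's median added, as in eight of ten or more of these steps. Held against this step: the sum, 48.6 kcal/mol, lies 0.1 kcal/mol from the barrier at ωB97M-V/def2-TZVP, 48.7 kcal/mol: inside the allowance.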